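Let us stand at the board and read the two structures before anything else. The azine `C[c:10]1[n:9][cH:8][cH:7][n:5][n:2]1` is a six-membered ring with three nitrogen atoms. C10 carries a methyl group and has N2 and N9 as its ring neighbours. C7 carries a hydrogen and has N5 and C8 as its ring neighbours. These two carbons stand opposite each other in the ring. The alkene `COC(=O)[C:3](SC)=[CH2:6]` has a methylthio group and an ester group on C3, while C6 is a bare methylene end. Written out, the step is `C[c:10]1[n:9][cH:8][cH:7][n:5][n:2]1.COC(=O)[C:3](SC)=[CH2:6]>>COC(=O)[C@:3]1(SC)[C@:10]2(C)[N:9]=[CH:8][C@@H:7]([N:5]=[N:2]2)[CH2:6]1`.

As drawn, from left to right, this step is a Diels-Alder reaction of an azine with an alkene.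

Two bonds form: C10-C3 and C7-C6. C3-C6 drops to a single bond, and N2-N5 and N9-C8 each rise to a double bond. In the drawn product C10 and C7 are bridged by N9 and C8, by N2 and N5, and by C3 and C6. That leaves us questions about the timing of these bonds and the height of the path, and we take them from the reactant end onward.

Our conventions go up in the corner of the board. The level is B3LYP-D3(BJ)/def2-SVP in the gas phase and the energies are given in electronic energy, unless something else is named; a barrier is counted from the complex of the two partners. By bond order is meant the Wiberg bond order in the IAO basis, by charge the IAO charge.

We put our eye on C10-C3 and C7-C6: at 24% of the stretch of the path in which the bonds change the electronic energy at B3LYP-D3(BJ)/def2-SVP in the gas phase is 20.7 kcal/mol above the complex of the two partners, with C10-C3 at 2.70 Å (bond order 0.09), C7-C6 at 2.15 Å (0.26). Where does the transition state lie? The transition state comes at 42% of the stretch of the path in which the bonds change. The climb to it comes out as a barrier of 25.5 kcal/mol in electronic energy above the complex of the two partners at B3LYP-D3(BJ)/def2-SVP in the gas phase. Right beside that figure we place a barrier of 30.1 kcal/mol in electronic energy above the complex of the two partners at ωB97M-V/def2-TZVP//B3LYP-D3(BJ)/def2-SVP in the gas phase.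

How far have the bond changes come at that point? Judged by how far the bond changes have come at the transition state, 41% on average (under 40% early, over 60% late), the transition state is central; the per cent of the stretch says where it lies on the way, which is another measure. Which of the two new bonds, C10-C3 or C7-C6, has come further at the transition state? At the transition state, C10-C3 is less advanced than C7-C6. Do C10-C3 and C7-C6 change together or one after the other? Along the path C7-C6 changes before C10-C3. Along the path the bonds change in one stage. At which point of the stretch is each of them half changed? C7-C6 is half changed at 37% of the stretch of the path in which the bonds change, and C10-C3 is half changed at 69% of that stretch.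

We go back to the same pair, C10-C3 and C7-C6, on the other side of the transition state: at 98% of the stretch of the path in which the bonds change the electronic energy at B3LYP-D3(BJ)/def2-SVP in the gas phase is 8.7 kcal/mol above the complex of the two partners, with C10-C3 at 1.75 Å (bond order 0.80), C7-C6 at 1.56 Å (0.94). At 98% of that stretch the path is not yet at its end: the energy there lies 5.5 kcal/mol above the minimum at the product end of the path. For the step as drawn, the calculation gives a reaction energy in electronic energy between the minima at the two ends of the path at B3LYP-D3(BJ)/def2-SVP in the gas phase that comes to 3.2 kcal/mol. For steps of this kind the more reliable ωB97M-V/def2-TZVP puts the reaction energy about 6 kcal/mol lower than B3LYP-D3(BJ)/def2-SVP does, which would make it about -3 kcal/mol for this step. In electronic energy the step is therefore downhill, not uphill.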